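`C/[N:7]=[N+:3](\C)[N-:8]C(=O)C(F)(F)F.O=[N+]([O-])[CH:1]=[CH2:6]>>C[N:7]1[N:3](C)[N:8](C(=O)C(F)(F)F)[C@H:1]([N+](=O)[O-])[CH2:6]1`

`C/[N:7]=[N+:3](\C)[N-:8]C.O=[N+]([O-])[CH:1]=[CH2:6]>>C[N:7]1[N:3](C)[N:8](C)[C@@H:1]([N+](=O)[O-])[CH2:6]1`

One class holds both reactions shown: taken from left to right as drawn, either one is a 1,3-dipolar cycloaddition of an azimine to an alkene.

Both reactions have the same alkene on the left-hand side, nitroethene, in which C1 bears the nitro group and C6 is a methylene end, joined to C1 by a double bond. Its partner on the left-hand side, in the trifluoroacetyl member and the methyl member alike, is an open azimine chain of three nitrogen atoms: N7 carries a methyl group and is doubly bonded to N3, N3 carries a methyl group and a positive formal charge, and N8 is singly bonded to N3 and carries a negative formal charge. On the right-hand side of each reaction stands one molecule, a five-membered ring of the atoms N7, N3, N8, C1 and C6. The right-hand side has two bonds that the left-hand side lacks: N7-C6 and N8-C1 form. The double bonds N7-N3 and C6-C1 are gone: each drops to a single bond. The formal charges on N3 and N8 are gone as well. The one group that is changed is the substituent on N8: a trifluoroacetyl group, bonded through its carbonyl carbon, in the trifluoroacetyl member, and a methyl group in the methyl member. On both sides of each reaction this group sits directly on N8, an atom whose bonds change.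

Lower means further towards the negative; at 1.0 kcal/mol or less apart, two reaction energies are too close to call; reactants and products keep the structures optimised at B3LYP-D3(BJ)/def2-SVP, where their harmonic frequencies are computed as well; both reaction energies are defined alike: the difference between the separate, relaxed molecules of the two sides, with the left-hand side subtracted; what is compared throughout is the reaction energy at B3LYP-D3(BJ)/def2-SVP in the gas phase; the zero-point-corrected energy of a molecule is its electronic energy together with what its harmonic vibrations hold at absolute zero. In electronic energy, -44.4 kcal/mol is computed as the reaction energy of the trifluoroacetyl member, -36.9 kcal/mol as that of the methyl member: the trifluoroacetyl member is lower in reaction energy by 7.5 kcal/mol. The trifluoroacetyl member has a reaction energy of -40.0 kcal/mol in the zero-point-corrected energy, the methyl member one of -32.6 kcal/mol; the two differ by 7.4 kcal/mol, with the trifluoroacetyl member the lower. Run the methyl member's reaction forwards and the trifluoroacetyl member's backwards, on paper: the energy of that exchange is the methyl member's reaction energy less the trifluoroacetyl member's. The shifts from electronic energy to the zero-point-corrected energy are +4.4 kcal/mol (the trifluoroacetyl member) and +4.3 kcal/mol (the methyl member): the difference goes from +7.5 kcal/mol to +7.4 kcal/mol, a change of 0.1 kcal/mol. The count for this class covers 300 pairs built from 222 reactions: one reaction energy shifts by 4.7 kcal/mol and a pair's difference by 0.2 kcal/mol (median sizes); in eight pairs out of ten the difference changes by 0.4 kcal/mol at most; 235 pairs can be ranked in electronic energy, and in the zero-point-corrected energy the ranking is unchanged in 228, reversed in none and lost, as too close, in 7; the pairs counted for the class include this pair. Looking ahead to the next pair of this class, the difference in electronic energy is kept as the estimate in the zero-point-corrected energy, with 0.4 kcal/mol either way covering eight cases out of ten; the lower member stays the lower in 228 of 235 pairs that can be ranked; single reaction energies are shifted at least twice as much, 4.7 kcal/mol against 0.2 kcal/mol in the median; agreement between the two settings is counted; the accuracy of the harmonic treatment is a separate matter. Held against that rule, this pair's difference changes by 0.1 kcal/mol, within the rule's 0.4 kcal/mol; and the trifluoroacetyl member keeps the lower reaction energy from electronic energy to the zero-point-corrected energy.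

How often such an estimate holds was counted on some computed cases of the class; for further cases it may hold less often.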